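We start at the board with the bonds to be made and broken, and we read them off `[CH:3]#[N+:8][S-:7].C[CH:4]=[O:1]>>C[C@H:4]1[CH:3]=[N:8][S:7][O:1]1`. Two bonds form, C3-C4 and S7-O1. C3-N8 stands triple on the left and double on the right, and C4-O1 drops to a single bond. The formal charges on N8 and S7 are gone on the right. The product ring as drawn has five atoms, with the methyl group kept on its carbon.

The step drawn here, read from left to right, is a 1,3-dipolar cycloaddition of a nitrile sulfide to a carbonyl group. This way round is computed here as a rival to the other one; whether partners of these two kinds take it in an experiment is not said here.

Now we want one number for this saddle point, and we see at once that the request is loose. How high is it? Counted from where? What becomes of the number when we change the level, or the medium?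

We agree on a convention. Unless something else is named, an energy here is an electronic energy at ωB97M-V/def2-TZVP on geometries from B3LYP-D3(BJ)/def2-SVP in the gas phase, and a barrier is counted from the separated molecules. On that footing the calculation gives a barrier of 18.4 kcal/mol in electronic energy above the separated molecules at ωB97M-V/def2-TZVP//B3LYP-D3(BJ)/def2-SVP in the gas phase.

Now the starting point of the count. The two partners also form a complex, a minimum of its own at the reactant end of the path. Taking that minimum as the zero, we arrive at a barrier of 24.2 kcal/mol in electronic energy above the complex of the two partners at ωB97M-V/def2-TZVP//B3LYP-D3(BJ)/def2-SVP in the gas phase. How far apart do the two zeros lie at the level of the geometries themselves? Counted from the complex of the two partners the barrier in electronic energy at B3LYP-D3(BJ)/def2-SVP in the gas phase is 6.7 kcal/mol higher than counted from the separated molecules. Keep basis-set superposition in mind: with a double-zeta basis, partners that sit close use each other's basis functions, so the complex and the saddle point both come out a few kcal/mol too low relative to the separated molecules.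

Let us turn to the level of theory, and we write the values in one column on the board. On the geometries optimised at B3LYP-D3(BJ)/def2-SVP, the saddle point's and those of the minima on both sides, the barrier in electronic energy above the separated molecules in the gas phase comes to 13.8 kcal/mol at B3LYP-D3(BJ)/def2-SVP, 19.4 kcal/mol at M06-2X/6-311+G(d,p), 12.4 kcal/mol at PBE0-D3(BJ)/def2-SVP, 19.1 kcal/mol at ωB97X-D/6-311+G(d,p) and 18.4 kcal/mol at ωB97M-V/def2-TZVP. We can also write each entry as a shift against the level of the geometries. For the first entry, going from B3LYP-D3(BJ)/def2-SVP to M06-2X/6-311+G(d,p)//B3LYP-D3(BJ)/def2-SVP, in electronic energy in the gas phase, raises the barrier, counted from the separated molecules, by 5.6 kcal/mol. For the second, going from B3LYP-D3(BJ)/def2-SVP to ωB97X-D/6-311+G(d,p)//B3LYP-D3(BJ)/def2-SVP, in electronic energy in the gas phase, raises the barrier, counted from the separated molecules, by 5.3 kcal/mol. For the third, going from B3LYP-D3(BJ)/def2-SVP to PBE0-D3(BJ)/def2-SVP//B3LYP-D3(BJ)/def2-SVP, in electronic energy in the gas phase, lowers the barrier, counted from the separated molecules, by 1.4 kcal/mol.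

The medium comes last on our list, with two continuum models for each of two solvents. Going from the gas phase to a conductor-like polarizable continuum model of acetonitrile at B3LYP-D3(BJ)/def2-SVP, in electronic energy, raises the barrier, counted from the separated molecules, by 3.3 kcal/mol, and going from the gas phase to the SMD (solvation model based on density) continuum model of acetonitrile at B3LYP-D3(BJ)/def2-SVP, in electronic energy, raises the barrier, counted from the separated molecules, by 2.9 kcal/mol. Going from the gas phase to a conductor-like polarizable continuum model of toluene at B3LYP-D3(BJ)/def2-SVP, in electronic energy, raises the barrier, counted from the separated molecules, by 1.8 kcal/mol, and going from the gas phase to the SMD (solvation model based on density) continuum model of toluene at B3LYP-D3(BJ)/def2-SVP, in electronic energy, raises the barrier, counted from the separated molecules, by 1.6 kcal/mol.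

Where does the step lead? The path has a -21.9 kcal/mol reaction energy in electronic energy between the minima at the two ends of the path at ωB97M-V/def2-TZVP//B3LYP-D3(BJ)/def2-SVP in the gas phase. It also has a -10.5 kcal/mol reaction energy in electronic energy between the minima at the two ends of the path at B3LYP-D3(BJ)/def2-SVP in the gas phase.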